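At the saddle point of this reaction, how much has actually happened? The structures come first: `CN(C)[c:2]1nc[cH:5][n:8][n:3]1.COC(=O)C[C:9]#[CH:4]>>COC(=O)C[c:9]1[c:2](N(C)C)nc[cH:5][cH:4]1.[N:8]#[N:3]`. The step drawn here, read from left to right, is a Diels-Alder reaction of a triazine or pyridazine with an alkyne in which dinitrogen leaves in the same kinetic step. From the saddle point the path followed at this level leads down to the aromatic ring and dinitrogen and passes the bicyclic adduct's geometry without stopping at a minimum. Partner A is `CN(C)[c:2]1nc[cH:5][n:8][n:3]1`, which bears C2, N3, C5 and N8, and partner B is `[CH:4]#[C:9]CC(=O)OC`, which bears C4 and C9.

Partner A is a six-membered ring holding three nitrogen atoms. C2 carries the dimethylamino group and is bonded to N3; N3 is bonded to N8, and N8 to C5, which carries a hydrogen. In partner B, C4 is the terminal alkyne carbon with its hydrogen, and C9 carries the methylene group that leads to the methyl ester. Two bonds form, C2-C9 and C5-C4, and two break, C2-N3 and N8-C5, which frees N3 and N8 as dinitrogen. A drawing of four bonds is silent on their timing. Do the two new bonds keep pace with each other? Do the ring bonds give way alongside them?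

What has to be known first is the geometry. The saddle point shows C2-C9 at 2.40 Å and C5-C4 at 1.92 Å and C2-N3 at 1.39 Å and N8-C5 at 1.40 Å at the transition state. Lengths alone leave open how far each bond has travelled, and for that a common measure is needed: charges are IAO charges and bond orders are Wiberg bond orders in the IAO basis, at B3LYP-D3(BJ)/def2-SVP. How far has each bond come? C5-C4 stands at 35% of its change in bond order at the transition state, and C2-C9 stands at 18% of its change in bond order. For the two bonds of the ring, N8-C5 stands at 19% of its change in bond order, and C2-N3 stands at 9% of its change in bond order. On average the four forming and breaking bonds stand at 20% of their change in bond order; this is an early transition state.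

And the sequence? Along the path C5-C4 changes before N8-C5, and along the path N8-C5 and C2-N3 change together. The path runs in two stages through a single transition state, with no minimum between them.

Is this a true saddle point, and what moves in it? The structure has a single imaginary frequency of 510i cm-1. Of the stretching of the four forming and breaking bonds in the imaginary mode, C5-C4 makes up 69%.

Now the energies, and the terms on which they are read: unless the sentence names something else, read every energy as free energy (harmonic, 1 M) at ωB97M-V/def2-TZVP on geometries from B3LYP-D3(BJ)/def2-SVP in the gas phase and every barrier as measured from the separated molecules. Which partner gives electrons? For the orbitals, the gap from the HOMO of partner A to the LUMO of partner B at B3LYP-D3(BJ)/def2-SVP, 6.0 eV, is larger than the gap from the HOMO of partner B to the LUMO of partner A at B3LYP-D3(BJ)/def2-SVP, 5.6 eV. What does it cost to bend each partner into shape? The electronic distortion energy of partner A at B3LYP-D3(BJ)/def2-SVP in the gas phase, 20.7 kcal/mol, is larger than that of partner B, 15.2 kcal/mol. Against that cost stands an electronic interaction energy of -16.3 kcal/mol between the two distorted partners at the transition state at B3LYP-D3(BJ)/def2-SVP in the gas phase.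

How high is the climb? The calculation gives a 38.6 kcal/mol barrier in free energy (harmonic, 1 M) above the separated molecules at ωB97M-V/def2-TZVP//B3LYP-D3(BJ)/def2-SVP in the gas phase. Where does the step end? It ends at a reaction energy of -89.4 kcal/mol in free energy (harmonic, 1 M) between the separate, relaxed molecules of the two sides at ωB97M-V/def2-TZVP//B3LYP-D3(BJ)/def2-SVP in the gas phase.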